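Student: How high is the barrier for this step, `n1(c(=O)[nH]c(c(C)[c:3]1[CH:6]=[CH2:7])=O)COCCO.[C:5](C)(C)C>>[CH:6]([CH2:7][C:5](C)(C)C)[c:3]1n(COCCO)c(=O)[nH]c(=O)c1C`, and how long is the forming bond at the saddle point?

Tutor: The forecaster thought of one thing on seeing these structures: the tert-butyl radical would attack C7, the terminal carbon of the vinyl group. As drawn, the step is an attack of a carbon radical at the methylene carbon of a vinyl arene. As drawn, C7-C5 is the one new bond, and the unpaired electron of the product sits on C6, which is bonded to the ring carbon C3.

Let us take the forecaster's reasoning on the length of that bond, and then its reasoning on the barrier. The forecaster pictured the radical as strongly nucleophilic. It reasoned that the two carbonyl groups and the acylated nitrogens would leave the ring electron-poor. Polar charge transfer from the radical into the vinyl-uracil acceptor should then stabilise the transition state. The addition should also be clearly exothermic. The forecaster concluded that these two points would give an early transition state with a long forming bond. It then reasoned from the separation that tertiary radicals should typically show at a saddle point, and that gave it a figure for C7-C5.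

For the barrier, the forecaster reasoned that the electronic part would be the price of giving up the contact between the two partners to reach the proper approach geometry. It argued that an oriented transition state would cost some entropy as well. Its free energy barrier would be the electronic part plus that cost.

Now we can turn to the calculated values. For all of them, barriers start from the partners' complex, as gas-phase free energy (Grimme's treatment of low modes, 298 K, 1 atm). Behind both energies and geometries stands OrbMol v2, which is a neural network potential.

Your first question has this answer: this step has a barrier of 6.4 kcal/mol. The blind forecast of 7.0 kcal/mol for the barrier lies 0.6 kcal/mol over the calculated value. Beside the barrier stands a -22.4 kcal/mol reaction energy from the first minimum to the last. The barrier starts from a single arrangement and conformer of the partners, and a lower one is not ruled out.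

Your second question takes us to the geometry, and it helps to look at the neighbouring bonds as well. The vinyl bond shows a C7-C6 separation of 1.33 Å at the start of the path, C7-C6 measuring 1.35 Å at the saddle and C7-C6 measuring 1.49 Å at the path's end. The bond from the vinyl group to the ring shows C6-C3 of length 1.48 Å in the path's first minimum, C6-C3 measuring 1.46 Å at the transition state and C6-C3 measuring 1.39 Å at the end of the path. The new bond itself has a C7-C5 distance of 1.56 Å at the product end of the path and C7-C5 measuring 2.34 Å at the saddle. The forecast of 2.33 Å for C7-C5 is 0.01 Å shorter than the calculated value. The potential mimics ωB97M-V/def2-TZVPD.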